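`C=C/[CH:4]=[N+:7](/C)[O-:6].C[C:3](C(F)(F)F)=[CH2:1]>>C=C[C@H:4]1[N:7](C)[O:6][CH2:1][C@@:3]1(C)C(F)(F)F`

`C=C/[CH:4]=[N+:7](/C)[O-:6].CO[C:3](C)=[CH2:1]>>C=C[C@@H:4]1[N:7](C)[O:6][CH2:1][C@:3]1(C)OC`

The two reactions shown share their class: either one, taken from left to right as drawn, is a 1,3-dipolar cycloaddition of a nitrone to an alkene.

One group on C3 of the alkene is all that separates the two structures: the trifluoromethyl member carries a trifluoromethyl group there, joined through its carbon, and the methoxy member carries a methoxy group, joined through its oxygen. On the left-hand side of each reaction stand two molecules. One is the same nitrone in both: C4 is doubly bonded to N7, a vinyl group hangs on C4, and N7 carries a methyl group and O6, with a positive charge on N7 and a negative charge on O6. The other is the alkene, with C1 as a methylene end doubly bonded to C3, and C3 holding a methyl group and the changed group. On the right-hand side stands one uncharged molecule with a ring of five atoms, running C4, N7, O6, C1, C3 and back to C4. For both members, C4-C3 forms and O6-C1 forms. C4-N7 drops to a single bond, and C3-C1 drops to a single bond. The formal charges on N7 and O6 are gone. The changed group sits directly on C3, an atom whose bonds change, on both sides: on the left C3 is an alkene carbon, and on the right it is a ring carbon bonded to C4 and C1.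

What is compared throughout is the electronic reaction energy at B3LYP-D3(BJ)/def2-SVP; structures are not part of the comparison: reactants and products are the gas-phase ones in both media; which member has the lower, that is the more negative, reaction energy is said only for differences above 1.0 kcal/mol; right-hand side less left-hand side, taken between the separate, relaxed molecules of the two sides: that is either member's reaction energy.

Taken in the gas phase, the reaction energy is -22.9 kcal/mol in the trifluoromethyl member's case and -15.4 kcal/mol in the methoxy member's; the two differ by 7.5 kcal/mol, with the trifluoromethyl member the lower.

For the reaction energy in a conductor-like polarizable continuum model of toluene the calculation returns -20.7 kcal/mol for the trifluoromethyl member and -13.2 kcal/mol for the methoxy member, so that the trifluoromethyl member lies 7.5 kcal/mol lower.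

The methoxy member's reaction energy less the trifluoromethyl member's equals the energy of an exchange on paper, in which the methoxy member's reaction runs forwards and the trifluoromethyl member's backwards.

As the medium changes, the trifluoromethyl member's reaction energy shifts by +2.2 kcal/mol, the methoxy member's by +2.2 kcal/mol: the difference stays at +7.5 kcal/mol, the same to the tenth.

For 542 counted pairs from 654 reactions of the class, a pair's difference changes by a median of 0.4 kcal/mol, against 2.2 kcal/mol for a reaction energy alone, both as sizes; in eight pairs out of ten the change is 0.8 kcal/mol or less; of 389 pairs with a lower member in the gas phase, that member is still the lower in the conductor-like model of toluene in 359, the other one in none, and the call is too close in 30; the pairs counted for the class include this pair.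

If a pair is a new one of this class, carry the difference in the gas phase over unchanged; eight times out of ten the difference in the conductor-like model of toluene lies within 0.8 kcal/mol of that; of the 389 ranked pairs the ranking survives in 359; single reaction energies are shifted at least twice as much, 2.2 kcal/mol against 0.4 kcal/mol in the median; the 0.8 kcal/mol reflects how the differences scatter, not how accurate the continuum model is.

The rule holds exactly here: the difference is the same to the tenth at both settings; the ranking is the same both times: the trifluoromethyl member lies lower in the gas phase and in the conductor-like model of toluene.

How often such an estimate holds was counted on some computed cases of the class; for further cases it may hold less often.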